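Look at what is drawn here, `CC[c:2]1o[cH:3][cH:1][cH:7]1.c1coc(C[CH:4]=[O:8])c1>>CC[C@@:2]12O[C@@H:3]([CH:1]=[CH:7]1)[C@@H:4](Cc1ccco1)[O:8]2`, and you can name the groups at once. In the furan `CC[c:2]1o[cH:3][cH:1][cH:7]1`, C2 carries the ethyl group and C3 carries a hydrogen. In the aldehyde `c1coc(C[CH:4]=[O:8])c1`, C4 is the carbonyl carbon with O8 on it, and a methylene links C4 to a second furan ring. Which bonds must form? C3-C4 forms and C2-O8 forms, and the two close the bridged product `CC[C@:2]12[CH:7]=[CH:1][C@H:3](O1)[C@@H:4](Cc1ccco1)[O:8]2`. Along the way, C4-O8 drops to a single bond and C1-C7 rises to a double bond.

What do we change? The point at which the pendant ring is attached. The 2-furyl member is the aldehyde you just saw, and the 3-furyl member uses `[O:8]=[CH:4]Cc1ccoc1`. Where does that change sit? Beyond the methylene on C4, an atom that gains a bond. In the 2-furyl group the ring oxygen stands on the attachment carbon, and in the 3-furyl group one atom lies between them.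

What might this do to the barrier? The forecaster reasoned that the methylene would block conjugation with the carbonyl. It expected the pendant ring to act on C4 through a weak inductive pull. It thought a 2-furyl group would withdraw electron density somewhat more strongly than a 3-furyl group. That pull should favour attack by the furan on C4, and the methylene should damp it. The forecaster concluded that the two barriers would be very close, with the 2-furyl member slightly lower, and that this would count as the same.

Energies are given in electronic energy at ωB97M-V/def2-TZVP//B3LYP-D3(BJ)/def2-SVP in the gas phase and a barrier is counted from the separated molecules, unless something else is named. The blind forecast that the two barriers would come out about the same does not hold: the barrier in electronic energy above the separated molecules at ωB97M-V/def2-TZVP//B3LYP-D3(BJ)/def2-SVP in the gas phase for the 2-furyl member, 18.8 kcal/mol, is lower than that for the 3-furyl member, 20.5 kcal/mol. As for the size of the gap, the blind forecast of 0.4 kcal/mol for the gap between the two barriers in electronic energy above the separated molecules at ωB97M-V/def2-TZVP//B3LYP-D3(BJ)/def2-SVP in the gas phase came out 1.3 kcal/mol too small. Set side by side, the barrier in electronic energy above the separated molecules at ωB97M-V/def2-TZVP//B3LYP-D3(BJ)/def2-SVP in the gas phase of the 3-furyl member lies 1.7 kcal/mol above that of the 2-furyl member.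

Now to the transition states. The change sits one methylene from C4. The bond to ask about next is C3-C4, and then C2-O8. Bond orders are Wiberg bond orders in the IAO basis, at B3LYP-D3(BJ)/def2-SVP. How do these two bonds stand in each member? At the transition state of the 2-furyl member, C3-C4 is further along than C2-O8, and C3-C4 is further along than C2-O8 at the transition state of the 3-furyl member. The two members are about the same in the C3-C4 distance, the C2-O8 distance, the share of its change in bond order that C3-C4 has made and the share of its change in bond order that C2-O8 has made, all at the transition state. Where on the path do the saddle points lie? The transition state is central in both members. And where does the step end? The reaction energy in electronic energy between the separate, relaxed molecules of the two sides at ωB97M-V/def2-TZVP//B3LYP-D3(BJ)/def2-SVP in the gas phase for the 2-furyl member, -3.2 kcal/mol, is lower than that for the 3-furyl member, -1.6 kcal/mol. What about the barriers at the level of the geometries? The barrier in electronic energy above the separated molecules at B3LYP-D3(BJ)/def2-SVP in the gas phase for the 3-furyl member, 19.0 kcal/mol, is higher than that for the 2-furyl member, 17.7 kcal/mol.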